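`C/[N+:9]([O-:4])=[CH:1]/c1ccc(Cl)cc1.Br[C:6]#[CH:2]`

Notes to self: one saddle point, several levels. C1 carries a hydrogen and a para-chlorophenyl ring and is double-bonded to N9. N9 carries a methyl group and the oxygen O4, with a formal plus charge on N9 and a formal minus charge on O4. In the other molecule, C6 carries the bromine and C2 a hydrogen, with a triple bond between them. The step as drawn: `C/[N+:9]([O-:4])=[CH:1]/c1ccc(Cl)cc1.Br[C:6]#[CH:2]>>C[N:9]1[O:4][CH:2]=[C:6](Br)[C@H:1]1c1ccc(Cl)cc1`.

Reading across the arrow, C1-C6 forms and O4-C2 forms. The product ring has five members: N9, O4, C2, C6 and C1. C1-N9 drops to a single bond, and C6-C2 is drawn as a double bond in the product. The step drawn here, read from left to right, is a 1,3-dipolar cycloaddition of a nitrone to an alkyne. At the saddle point, the reacting atoms form a ring of five atoms.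

The saddle point and the minima on both sides were optimised at B3LYP-D3(BJ)/def2-SVP, and every other level here is a single point on those geometries. How high is the barrier at the geometry's own level, what is the reaction energy, and how far do these numbers differ from level to level?

Convention for these notes: unless the sentence names something else, read every energy as electronic energy at B3LYP-D3(BJ)/def2-SVP in the gas phase and every barrier as measured from the separated molecules. The geometry's own level gives a 9.7 kcal/mol barrier at B3LYP-D3(BJ)/def2-SVP in the gas phase, in electronic energy, above the separated molecules. For the whole step, the calculation has a reaction energy of -48.6 kcal/mol at B3LYP-D3(BJ)/def2-SVP in the gas phase, in electronic energy, between the separate, relaxed molecules of the two sides.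

First the basis set changes while the functional stays. That single point gives a 14.2 kcal/mol barrier at B3LYP-D3(BJ)/def2-TZVP//B3LYP-D3(BJ)/def2-SVP in the gas phase, in electronic energy, above the separated molecules. Beside it stands a reaction energy of -41.9 kcal/mol at B3LYP-D3(BJ)/def2-TZVP//B3LYP-D3(BJ)/def2-SVP in the gas phase, in electronic energy, between the separate, relaxed molecules of the two sides. Set against B3LYP-D3(BJ)/def2-SVP, B3LYP-D3(BJ)/def2-TZVP//B3LYP-D3(BJ)/def2-SVP raises the barrier, counted from the separated molecules, by 4.5 kcal/mol; both barriers are in electronic energy in the gas phase.

Next comes a different functional with that basis set. Here the step has a 12.9 kcal/mol barrier at PBE0-D3(BJ)/def2-TZVP//B3LYP-D3(BJ)/def2-SVP in the gas phase, in electronic energy, above the separated molecules. Its overall energy change is a reaction energy of -50.4 kcal/mol at PBE0-D3(BJ)/def2-TZVP//B3LYP-D3(BJ)/def2-SVP in the gas phase, in electronic energy, between the separate, relaxed molecules of the two sides. Set against B3LYP-D3(BJ)/def2-SVP, PBE0-D3(BJ)/def2-TZVP//B3LYP-D3(BJ)/def2-SVP raises the barrier, counted from the separated molecules, by 3.2 kcal/mol; both barriers are in electronic energy in the gas phase.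

Then a third functional on that basis set. This single point yields a 14.2 kcal/mol barrier at ωB97M-V/def2-TZVP//B3LYP-D3(BJ)/def2-SVP in the gas phase, in electronic energy, above the separated molecules. With it goes a reaction energy of -50.8 kcal/mol at ωB97M-V/def2-TZVP//B3LYP-D3(BJ)/def2-SVP in the gas phase, in electronic energy, between the separate, relaxed molecules of the two sides. Set against B3LYP-D3(BJ)/def2-SVP, ωB97M-V/def2-TZVP//B3LYP-D3(BJ)/def2-SVP raises the barrier, counted from the separated molecules, by 4.5 kcal/mol; both barriers are in electronic energy in the gas phase.

The last functional comes with both basis sets, so each one can be read in turn. With the first basis set, the saddle point lies at a 12.5 kcal/mol barrier at ωB97X-D/def2-SVP//B3LYP-D3(BJ)/def2-SVP in the gas phase, in electronic energy, above the separated molecules. The two sides of the step differ by a reaction energy of -54.3 kcal/mol at ωB97X-D/def2-SVP//B3LYP-D3(BJ)/def2-SVP in the gas phase, in electronic energy, between the separate, relaxed molecules of the two sides. Set against B3LYP-D3(BJ)/def2-SVP, ωB97X-D/def2-SVP//B3LYP-D3(BJ)/def2-SVP raises the barrier, counted from the separated molecules, by 2.8 kcal/mol; both barriers are in electronic energy in the gas phase.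

With the second basis set, the saddle point lies at a 17.3 kcal/mol barrier at ωB97X-D/def2-TZVP//B3LYP-D3(BJ)/def2-SVP in the gas phase, in electronic energy, above the separated molecules. The two sides of the step now stand at a reaction energy of -47.8 kcal/mol at ωB97X-D/def2-TZVP//B3LYP-D3(BJ)/def2-SVP in the gas phase, in electronic energy, between the separate, relaxed molecules of the two sides. Set against B3LYP-D3(BJ)/def2-SVP, ωB97X-D/def2-TZVP//B3LYP-D3(BJ)/def2-SVP raises the barrier, counted from the separated molecules, by 7.6 kcal/mol; both barriers are in electronic energy in the gas phase.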